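In `[CH:5]#[N+:4][CH2-:3].c1cc([C:6]#[CH:9])co1>>c1cc([C:6]2=[CH:9][CH2:3][N:4]=[CH:5]2)co1`, two bonds have to be made, C5-C6 and C3-C9, and none has to be broken. The step drawn here, read from left to right, is a 1,3-dipolar cycloaddition of a nitrile ylide to an alkyne. The ylide is a chain of three atoms with N4 at its centre. C5 carries one hydrogen and is triply bonded to N4, which bears the formal positive charge. C3 is a methylene end, singly bonded to N4, and it bears the formal negative charge. The alkyne is a terminal one: C9 carries one hydrogen, and C6 carries a furan ring, attached through a ring carbon with no direct bond to the ring oxygen. The new bond C5-C6 joins the hydrogen-bearing end of the ylide to the substituted alkyne carbon, and the new bond C3-C9 joins the methylene end to the terminal alkyne carbon. C6-C9 is drawn triple in the alkyne and double in the product, and the triple bond at C5 appears there as a carbon-nitrogen double bond. The product is uncharged as drawn and holds a five-membered ring of C3, N4, C5, C6 and C9. Barriers are heights above the separated molecules; the barriers told here are electronic energies, all at B3LYP-D3(BJ)/def2-SVP; nothing was optimised in a solvent model: the gas-phase geometries are kept, and the energy in such a model is computed on them as they are. From the gas phase to a conductor-like polarizable continuum model of toluene this step's barrier goes from 7.4 kcal/mol to 8.4 kcal/mol; that makes a shift of +1.0 kcal/mol. Among the steps counted for the class, 305 in all, this change of medium moves the barrier by +1.0 kcal/mol in the median; +0.6 kcal/mol to +1.4 kcal/mol covers eight of ten steps; this step belongs to those counted and lies within that span. As for a further step of this class, add 1.0 kcal/mol to the value in the gas phase, and the result estimates that step's barrier in the conductor-like model of toluene; that estimate has a margin of 0.4 kcal/mol, the farthest that the span runs from its median; what the margin covers is the shift's spread among the counted steps, not a model's error. For the step at hand, 7.4 kcal/mol plus 1.0 kcal/mol gives 8.4 kcal/mol, the very value computed in the conductor-like model of toluene, to the tenth; with nothing added the gap would be 1.0 kcal/mol.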